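Question: which bonds must be made and broken in `CCO[C:1](=[O:8])[C@H:5](C)[Si:7](C)(C)C>>CCO/[C:1]([O:8][Si:7](C)(C)C)=[CH:5]\C`, and how high is the barrier of this step?

The step drawn here, read from left to right, is a 1,3-shift of a silyl group from carbon to oxygen.

Answer: Si7-O8 has to be made and Si7-C5 has to be broken, so one bond forms and one bond is lost. In the same step, C5-C1 rises to a double bond and C1-O8 drops to a single bond.

The reactant is an ethyl ester that carries a trimethylsilyl group on the carbon next to its carbonyl group. C1 is the carbonyl carbon: it holds O8 by a double bond, and the ethoxy oxygen and C5 by single bonds. C5 is a stereocentre as drawn, and its four substituents are C1, Si7, a methyl group and a hydrogen. Si7 bears three methyl groups besides C5. O8 is bonded to C1 alone. The four atoms Si7, C5, C1 and O8 form a chain in the reactant, with silicon at one end and O8 at the other. The ethyl group on the second oxygen and the three methyl groups on silicon appear unchanged on both sides of the arrow. Reactant and product are isomers, and no other molecule enters the step.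

The product is a silyl ketene acetal. C1 now bears two singly bonded oxygens, the ethoxy oxygen and O8, and C5 now bears a hydrogen and a methyl group beside its double bond and is no longer a stereocentre.

Barriers from the reactant at its lowest located minimum, in electronic energy, in the gas phase, on geometries optimised at B3LYP-D3(BJ)/def2-SVP.

-0.4 kcal/mol: by so much this step's barrier moves from M06-2X/def2-TZVP, 35.0 kcal/mol, to ωB97M-V/def2-TZVP, 34.6 kcal/mol.

Over 118 steps of the class, computed alike, that change has a median of -0.6 kcal/mol; its middle eight tenths run from -0.9 kcal/mol to -0.4 kcal/mol: this step lies at the upper edge of that span.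

Add the class's median to a barrier at M06-2X/def2-TZVP: in eight of ten or more of these steps the sum lay within 0.3 kcal/mol of the barrier at ωB97M-V/def2-TZVP; on a next step of the class allow for as much.

For this step the sum is 34.4 kcal/mol and the barrier at ωB97M-V/def2-TZVP 34.6 kcal/mol: 0.2 kcal/mol apart, within the allowance; taken as it is, the barrier at M06-2X/def2-TZVP misses that at ωB97M-V/def2-TZVP by 0.4 kcal/mol; this step is one of the 118 steps counted.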